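`C=C[C:3]([CH:4]=[CH2:6])=[O:5].CC(C)O[CH:8]=[CH2:9]>>C=C[C:3]1=[CH:4][CH2:6][CH2:9][C@@H:8](OC(C)C)[O:5]1`

`C=C[C:3]([CH:4]=[CH2:6])=[O:5].c1ccc(S[CH:8]=[CH2:9])cc1>>C=C[C:3]1=[CH:4][CH2:6][CH2:9][C@@H:8](Sc2ccccc2)[O:5]1`

The two reactions drawn here belong to one class: read from left to right, each is a hetero-Diels-Alder reaction of a heterodiene with an alkene.

The single change between the two structures is the group on C8: the isopropoxy member carries an isopropoxy group there, attached through oxygen, and the phenylthio member carries a phenylthio group, attached through sulfur. The alkenes are isopropyl vinyl ether and phenyl vinyl sulfide, with C8 as the substituted alkene carbon and C9 as the methylene end. The partner in both members is divinyl ketone, whose carbonyl carbon C3 bears two vinyl groups. Its heterodiene runs through O5, C3, C4 and C6; the other vinyl group takes no part and remains on C3 in the product. Two bonds form in each member: C6-C9 joins the two methylene ends, and O5-C8 joins the carbonyl oxygen to the substituted alkene carbon. No bond breaks outright. C3-O5 drops to a single bond, C6-C4 drops to a single bond, and C9-C8 drops to a single bond, while C4-C3 rises to a double bond. The changed group thus sits directly on an atom that gains a bond, and none of its own atoms gains one. Each product is a dihydropyran, a six-membered ring of O5, C3, C4, C6, C9 and C8, with its double bond between C3 and C4 and with the isopropoxy or phenylthio group on C8, next to the ring oxygen.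

Which barrier is the lower is said only for gaps over 1.0 kcal/mol; the zero of both barriers is the separated molecules; the energies at both levels rest on the geometries optimised at B3LYP-D3(BJ)/def2-SVP; the barriers are given in electronic energy, in the gas phase. The barriers at B3LYP-D3(BJ)/def2-SVP are 6.0 kcal/mol for the isopropoxy member and 5.9 kcal/mol for the phenylthio member: the two lie 0.1 kcal/mol apart, too close to call. At ωB97M-V/def2-TZVP one finds a barrier of 12.9 kcal/mol for the isopropoxy member and of 14.6 kcal/mol for the phenylthio member; the isopropoxy member's is the lower by 1.7 kcal/mol. Going from B3LYP-D3(BJ)/def2-SVP to ωB97M-V/def2-TZVP, the barrier of the isopropoxy member moves by +6.9 kcal/mol, that of the phenylthio member by +8.7 kcal/mol; taken as the phenylthio member's barrier less the isopropoxy member's, the gap is -0.1 kcal/mol at B3LYP-D3(BJ)/def2-SVP and +1.7 kcal/mol at ωB97M-V/def2-TZVP, a move of 1.8 kcal/mol. Among 114 counted pairs that 146 reactions of the class form, barriers move by 7.1 kcal/mol in the median, gaps by 0.3 kcal/mol, each taken without its sign; in eight of ten pairs the gap moves by 0.5 kcal/mol at most; where the gap is called at B3LYP-D3(BJ)/def2-SVP, in 66 pairs, the order holds at ωB97M-V/def2-TZVP in 61, turns in none and is too close to call in 5; the class's count takes in this pair too. Should a further pair of this class come up, take the gap at B3LYP-D3(BJ)/def2-SVP as the estimate of the gap at ωB97M-V/def2-TZVP, usually to within 0.5 kcal/mol; a single barrier is another matter: its median move, 7.1 kcal/mol, is at least twice the gap's, 0.3 kcal/mol; the 0.5 kcal/mol comes from the spread of the gaps' moves and says nothing of the error of either level. The gap of this pair moves by 1.8 kcal/mol, which lies beyond the 0.5 kcal/mol that covers eight cases of ten; too close to call at B3LYP-D3(BJ)/def2-SVP, the pair's order is called at ωB97M-V/def2-TZVP: the isopropoxy member has the lower barrier.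

How often such an estimate holds was counted on some computed cases of the class; for further cases it may hold less often.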